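The methyl member: `C/[N+:9]([CH2-:1])=[CH:8]/C.Cl[C:10]#[CH:4]>>C[N:9]1[CH2:1][CH:4]=[C:10](Cl)[C@@H:8]1C`. The acetyl member: `C/[N+:9]([CH2-:1])=[CH:8]/[C:5](C)=[O:6].Cl[C:10]#[CH:4]>>C[N:9]1[CH2:1][CH:4]=[C:10](Cl)[C@@H:8]1[C:5](C)=[O:6]`.

Taken from left to right as drawn, the one reaction is a 1,3-dipolar cycloaddition of an azomethine ylide to an alkyne and so is the other.

Same in both: the left-hand side holds two molecules. One is the alkyne, with chlorine on C10 and hydrogen on C4. The other is the ylide, whose N9 carries a formal plus charge, a methyl group, a double bond to C8 and a single bond to the methylene end C1, which carries the formal minus charge. The right-hand side is one neutral molecule with a five-membered ring of N9, C1, C4, C10 and C8. New on that side: C8-C10 and C1-C4, so two bonds form, and these close the ring. Nothing is gone outright: every pair of atoms bonded on the left-hand side is bonded on the right-hand side too. Two bonds change order as drawn: C8-N9 drops to a single bond, and C10-C4 is triple on the left-hand side and double on the right-hand side. The one group changed sits on C8, an atom whose bonds change, on both sides: a methyl group in the methyl member, an acetyl group in the acetyl member. In the acetyl member, C5 is the atom bonded to C8, and the carbonyl oxygen O6 sits on C5, one atom out from C8.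

A reaction energy is, for both members, the difference between the separate, relaxed molecules of the two sides, left-hand side subtracted from right-hand side; the four numbers rest on the structures optimised at B3LYP-D3(BJ)/def2-SVP; two reaction energies within 1.0 kcal/mol of each other are too close to call; otherwise the more negative one is named as the lower; neither the kind of energy nor the medium changes: each number is an electronic reaction energy in the gas phase.

At B3LYP/def2-SVP, -85.8 kcal/mol is computed as the reaction energy of the methyl member, -66.4 kcal/mol as that of the acetyl member: a difference of 19.4 kcal/mol, and the methyl member lies lower.

Taken at B3LYP-D3(BJ)/def2-SVP, the reaction energy is -92.1 kcal/mol in the methyl member's case and -74.0 kcal/mol in the acetyl member's; the two differ by 18.1 kcal/mol, with the methyl member the lower.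

The acetyl member's reaction energy less the methyl member's equals the energy of an exchange on paper, in which the acetyl member's reaction runs forwards and the methyl member's backwards.

As the level changes, the methyl member's reaction energy shifts by -6.3 kcal/mol, the acetyl member's by -7.6 kcal/mol; with its sign, the difference is +19.4 kcal/mol before and +18.1 kcal/mol after the change, 1.3 kcal/mol apart.

The count for this class covers 545 pairs built from 374 reactions: by size, reaction energies shift by 7.2 kcal/mol in the median and differences change by 0.6 kcal/mol; eight in ten differences change by no more than 1.1 kcal/mol; 483 pairs can be ranked at B3LYP/def2-SVP, and at B3LYP-D3(BJ)/def2-SVP the ranking is unchanged in 462, reversed in none and lost, as too close, in 21; this pair was itself counted.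

If the pair is a new one of this class, the difference at B3LYP/def2-SVP serves as the estimate at B3LYP-D3(BJ)/def2-SVP, to within 1.1 kcal/mol eight times out of ten; the ranking is kept in 462 of 483 ranked pairs; single reaction energies are shifted at least twice as much, 7.2 kcal/mol against 0.6 kcal/mol in the median; the counts compare one setting with the other and give no verdict on either level.

This pair's own difference changes by 1.3 kcal/mol between the two settings, outside the rule's 1.1 kcal/mol; the ranking is the same both times: the methyl member lies lower at B3LYP/def2-SVP and at B3LYP-D3(BJ)/def2-SVP.

How often such an estimate holds was counted on some computed cases of the class; for further cases it may hold less often.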